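Bonds to keep straight by label in `C=[CH:7][NH:5][CH2:8][NH:2]C=O>>[NH:5]=[CH2:8].C=[CH:7][NH:2]C=O`: N2-C7 has to be made, while N5-C7 and C8-N2 have to be broken. The bonds that change in this step: a carbon-nitrogen bond forms, two carbon-nitrogen bonds break and a carbon-nitrogen single bond becomes a double bond; the members of its class, steps that start from one molecule, drawn from a public data set and recomputed here, share this pattern. The class takes in which changing bonds share an atom and leaves out all else in a structure; in size the members go up to 10 non-hydrogen atoms. Now the atoms, for my own later use. The reactant is one open chain with no ring and no formal charge. C7 is the inner carbon of a vinyl group: it bears one hydrogen, has a double bond to a terminal methylene carbon and a single bond to N5. N5 bears one hydrogen and links C7 to C8. C8 is a methylene carbon with two nitrogen neighbours, N5 and N2. N2 bears one hydrogen and a formyl group, whose carbon has a double bond to oxygen and one hydrogen of its own. At the saddle point, N2, C7, N5 and C8 are the ring of four atoms. Two molecules come out of the step. C8-N5 rises to a double bond, giving a small imine in which N5 bears one hydrogen and C8 two. The other product is a formamide with the new N2-C7 bond: N2 now bears the vinyl group, the formyl group and one hydrogen. In this class one molecule passes through the saddle point; its barriers here are measured from the minimum at the reactant end of the path, at B3LYP-D3(BJ)/def2-SVP, gas phase, on that level's own geometries and harmonic frequencies. Zero-point energy is what a molecule's vibrations keep at absolute zero; a barrier takes in its change from starting point to saddle point. The electronic barrier of this step, 94.9 kcal/mol, becomes 92.5 kcal/mol with zero-point energy: the correction amounts to -2.4 kcal/mol. 156 steps of the class are counted: their median correction is -2.5 kcal/mol, and four of five run from -3.6 kcal/mol to -1.6 kcal/mol; this step's correction lies inside that range. For a further step of the class: its electronic barrier less 2.5 kcal/mol, margin 1.1 kcal/mol: enough in at least four of five counted steps. For this step the median correction gives 92.4 kcal/mol, the computed barrier 92.5 kcal/mol: a gap of 0.1 kcal/mol, inside the margin.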